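Read off the structures as drawn, two groups stand on the reacting chain in `C[C:1](/[CH:3]=[C:8](/c1ccc(F)cc1)[CH:4]=[CH2:2])=[C:9]=O>>C[C:1]1=[CH:3][C:8](c2ccc(F)cc2)=[CH:4][CH2:2][C:9]1=O`: a methyl group on C1 and a para-fluorophenyl group on C8. The step drawn here, read from left to right, is a six-electron ring closure of a dienylketene to a cyclohexa-2,4-dienone. In the reactant, C9 is the ketene carbon: it bears the oxygen through a double bond and is joined to C1 by a second double bond. C1 carries the methyl group and is linked by a single bond to C3, which bears one hydrogen. C3 is joined by a double bond to C8. C8 carries the aryl ring and, through a single bond, C4, which also bears one hydrogen. C4 is joined by a double bond to C2, a methylene end with two hydrogens and no substituent. As drawn, the C3-C8 double bond has C1 and C4 cis to each other, with the aryl ring trans to C1. The chain runs C9, C1, C3, C8, C4, C2, and its two ends are the ketene carbon and the methylene carbon. One bond forms: C9-C2 closes the ring, and no bond breaks. The other five bonds between these atoms change order. C9-C1 drops to a single bond, C1-C3 rises to a double bond, C3-C8 drops to a single bond, C8-C4 rises to a double bond, and C4-C2 drops to a single bond. What is new in `C[C:1]1=[CH:3][C:8](c2ccc(F)cc2)=[CH:4][CH2:2][C:9]1=O` is a six-membered carbon ring: C9 is now a ring ketone carbon bonded to C1 and C2, and C2 is a ring methylene. Both barriers are electronic energies in the gas phase, counted from the minimum at the reactant end of the path, on geometries from B3LYP-D3(BJ)/def2-SVP. This step's barrier is 6.4 kcal/mol at B3LYP-D3(BJ)/def2-SVP and 7.4 kcal/mol at B3LYP-D3(BJ)/def2-TZVP: it moves by +1.0 kcal/mol. For that change the class's median is +1.0 kcal/mol over 53 steps computed alike; eight of ten lie between +0.9 kcal/mol and +1.2 kcal/mol; this step lies inside that span. In eight of ten or more of these steps the class's median, added to the barrier at B3LYP-D3(BJ)/def2-SVP, gave the barrier at B3LYP-D3(BJ)/def2-TZVP to within 0.2 kcal/mol: on a next step of the class computed alike allow for that much. For this step too the sum came within the allowance: 7.4 kcal/mol, 0.0 kcal/mol from its barrier at B3LYP-D3(BJ)/def2-TZVP; without the median added the miss is 1.0 kcal/mol; this step is itself among the 53 steps counted.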